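`COC(=O)[C@@]1(Cl)C[C@@H:6]2[CH:3]=[CH:8][C@H:9]1[C:4](=O)[O:7]2`

A: Seeing the structures, the forecaster thought of the bridge of C4 and O7 as the part to watch. The step as drawn is `COC(=O)[C@@]1(Cl)C[C@@H:6]2[CH:3]=[CH:8][C@H:9]1[C:4](=O)[O:7]2>>O=[C:4]=[O:7].COC(=O)[C@@]1(Cl)C[CH:6]=[CH:3][CH:8]=[CH:9]1`.

As drawn, from left to right, this step is a retro-Diels-Alder loss of carbon dioxide from the bicyclic adduct of a 2-pyrone and an alkene.

B: Which bonds change in that drawing?

A: C9-C4 and C6-O7 break. O7-C4 rises to a double bond, C9-C8 and C3-C6 rise to double bonds, and C8-C3 drops to a single bond.

B: What did the forecaster make of the height of the barrier?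

A: The forecaster reasoned that the release of carbon dioxide would drive the step, through the stability of that small linear molecule and the gain in translational entropy. It argued that the diene ring left behind would add no further gain, so the forecaster expected no easy step. It thought that the ester and the chlorine on the carbon next to C9 would help C9-C4 lengthen and would soften the barrier.

B: And the two breaking bonds, what was the thinking there?

A: The forecaster reasoned that the polar bond C6-O7 would run ahead of C9-C4. The forecaster judged that each bond would stand somewhere between bonded and separated. It concluded that a moderate overall gain and stretches of that kind would put the transition state in the middle of the path.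

B: Then to the calculation. What separates the two ends of the step?

A: For the energies, energies are given in free energy (harmonic, 1 atm) at ωB97M-V/def2-TZVP//B3LYP-D3(BJ)/def2-SVP in the gas phase and a barrier is counted from the reactant at its lowest located minimum, unless something else is named. The step has a reaction energy that comes to -19.3 kcal/mol between the separate, relaxed molecules of the two sides, in free energy (harmonic, 1 atm) at ωB97M-V/def2-TZVP//B3LYP-D3(BJ)/def2-SVP in the gas phase.

B: How high is the climb on the way there?

A: Level after level on the same structures (the saddle point and the minima on both sides, from B3LYP-D3(BJ)/def2-SVP), the barrier in free energy (harmonic, 1 atm) above the reactant at its lowest located minimum in the gas phase reads 27.3 kcal/mol at B3LYP-D3(BJ)/def2-SVP, 27.2 kcal/mol at B3LYP/6-31G(d), 26.6 kcal/mol at B3LYP-D3(BJ)/6-31G(d), 35.0 kcal/mol at M06-2X/def2-TZVP and 34.4 kcal/mol at ωB97M-V/def2-TZVP. The blind forecast of 31.0 kcal/mol for the barrier in free energy (harmonic, 1 atm) above the reactant at its lowest located minimum at ωB97M-V/def2-TZVP//B3LYP-D3(BJ)/def2-SVP in the gas phase came out 3.4 kcal/mol too low.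

B: Now the geometry. What happens at C9-C4?

A: The calculation has C9-C4 at 1.54 Å at the reactant end of the path and C9-C4 at 1.80 Å at the transition state. The forecast of 2.12 Å for C9-C4 came out 0.32 Å too long.

B: And at C6-O7?

A: The optimised structures carry C6-O7 at 1.45 Å at the reactant end of the path and C6-O7 at 2.18 Å at the transition state. The forecast of 2.30 Å for C6-O7 came out 0.12 Å too long, which counts as a hit.

B: Lengths are one measure. What about the electrons?

A: For those, the bond orders are of Wiberg's kind, in the IAO basis and the charges are IAO charges, at B3LYP-D3(BJ)/def2-SVP. The bond order of C9-C4 at the transition state, 0.59, is larger than that of C6-O7, 0.27.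

B: What do the remaining bonds show at that point?

A: The departing unit has O7-C4 with a bond order of 1.51 at the transition state. The ring has C9-C8 with a bond order of 1.24, C3-C6 with a bond order of 1.41 and C8-C3 with a bond order of 1.48.

B: How far has each breaking bond come?

A: C9-C4 has made 36% of its change in bond order, and C6-O7 has made 70% of its change in bond order. On average the two breaking bonds stand at 53% of their change in bond order.

B: What is the shape of the path?

A: The path has a single stage, and along the path C6-O7 changes before C9-C4.

B: Where on that path does the transition state stand?

A: The blind forecast that the transition state would be central holds: the transition state is central.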